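I start with the drawing: `O=[N+]([O-])c1cccc([C@@H:1]2[CH:9]=[C:5](C(F)(F)F)[O:4]2)c1>>O=[N+]([O-])c1cccc(/[CH:1]=[CH:9]/[C:5](C(F)(F)F)=[O:4])c1`. On the left I count a four-membered ring of C1, C9, C5 and O4. C1 carries one hydrogen and a benzene ring with a nitro group meta to the point of attachment. C5 carries the trifluoromethyl group. C9 carries one hydrogen, is bonded to C1 and has its double bond to C5. O4 links C5 and C1. On the right the ring is gone and C5 is a ketone carbon. The step drawn here, read from left to right, is a four-electron ring opening of a 2H-oxete.

Now I go through the bonds. O4-C1 breaks. That gives me the carbonyl group: O4-C5 rises to a double bond. In the chain, C9-C1 rises to a double bond and C5-C9 drops to a single bond. The stereocentre at C1 is gone on the right, where the C9-C1 double bond is drawn trans.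

Next, the energy. The saddle point and the minima on both sides were optimised at B3LYP-D3(BJ)/def2-SVP. Each other level here is a single point on those structures. How high is the barrier? How far does it differ from level to level? How much energy lies between the two ends of the step? Before any number, the level here is B3LYP-D3(BJ)/def2-SVP in the gas phase and the kind of energy electronic energy, save where another is named; a barrier is measured from the reactant at its lowest located minimum.

I take the shifts now, one at a time. I keep the basis set of the geometry's level and change the method. Set against B3LYP-D3(BJ)/def2-SVP, ωB97X-D/def2-SVP//B3LYP-D3(BJ)/def2-SVP raises the barrier, counted from the reactant at its lowest located minimum, by 5.8 kcal/mol, both in electronic energy in the gas phase. Now I change the basis set as well. Set against B3LYP-D3(BJ)/def2-SVP, ωB97X-D/6-311+G(d,p)//B3LYP-D3(BJ)/def2-SVP raises the barrier, counted from the reactant at its lowest located minimum, by 3.4 kcal/mol, both in electronic energy in the gas phase.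

I have the shifts, so I turn to the barriers themselves, in the same order. The calculation has a barrier above the reactant at its lowest located minimum, in electronic energy at B3LYP-D3(BJ)/def2-SVP in the gas phase that comes to 17.2 kcal/mol. Next on my list stands a barrier above the reactant at its lowest located minimum, in electronic energy at ωB97X-D/def2-SVP//B3LYP-D3(BJ)/def2-SVP in the gas phase that comes to 23.0 kcal/mol. My list closes with a barrier above the reactant at its lowest located minimum, in electronic energy at ωB97X-D/6-311+G(d,p)//B3LYP-D3(BJ)/def2-SVP in the gas phase that comes to 20.6 kcal/mol.

One question is left: the two ends of the step. I begin with a reaction energy of -32.2 kcal/mol between the reactant and the product, each at its lowest located minimum, in electronic energy at B3LYP-D3(BJ)/def2-SVP in the gas phase. Next I write down a reaction energy of -27.2 kcal/mol between the reactant and the product, each at its lowest located minimum, in electronic energy at ωB97X-D/def2-SVP//B3LYP-D3(BJ)/def2-SVP in the gas phase. Then comes a reaction energy of -28.1 kcal/mol between the reactant and the product, each at its lowest located minimum, in electronic energy at ωB97X-D/6-311+G(d,p)//B3LYP-D3(BJ)/def2-SVP in the gas phase.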